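`COC(=O)[N-:5]/[N+:8](C)=[N:6]/C.C1C[CH:4]=[CH:3]O1`

How far along its path does the saddle point of this step lie, and where does that stand among steps of its kind?

Let us start with the bonds that have to be made: N6-C3 and N5-C4 form in `COC(=O)[N-:5]/[N+:8](C)=[N:6]/C.C1C[CH:4]=[CH:3]O1>>COC(=O)[N:5]1[N:8](C)[N:6](C)[C@H:3]2OCC[C@@H:4]12`. As drawn, from left to right, this step is a 1,3-dipolar cycloaddition of an azimine to an alkene. Two double bonds of the drawing are touched as well: N6-N8 drops to a single bond, and C3-C4 drops to a single bond. No bond breaks outright.

Take the azimine atom by atom. It is a chain of three nitrogens, N5, N8 and N6, and the drawing gives it formal charges: minus on N5, plus on N8. N5 carries the ester group, whose carbonyl carbon is bonded straight to N5 and whose other end is a methoxy group. N8, the middle atom, carries a methyl group and takes up neither new bond. N6, the other end of the chain, is double-bonded to N8 and carries a methyl group of its own.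

Now the alkene. It is a ring of five atoms: one oxygen, two methylene carbons, and the two alkene carbons C3 and C4. C3 is bonded directly to the ring oxygen and bears one hydrogen. C4 is bonded to a ring methylene group and also bears one hydrogen. So the two alkene carbons differ in what stands next to them: oxygen on C3, carbon on C4.

Pairing the ends as the reaction is drawn, N6, with its methyl group, meets C3, the carbon next to oxygen, and N5, with its ester group, meets C4. Read the product from there. A new ring of five atoms stands in it, running N5, N8, N6, C3, C4, and it shares C3 and C4 with the oxygen ring, which stays closed. All three nitrogens are now neutral, each joined by single bonds, and each keeps the group it had: the ester group on N5, a methyl group on N8 and on N6. C3 now holds N6, the ring oxygen and its hydrogen; C4 holds N5, the ring methylene group and its hydrogen. The transition state between these two ends has the endo shape, and a path was followed from that saddle point down to both ends.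

How far a bond has come means the share that it has made of its change in Wiberg bond order between the path's two ends; energies are electronic, at B3LYP-D3(BJ)/def2-SVP, in the gas phase, counted from the complex of the two partners. The step has a barrier of 14.7 kcal/mol and a reaction energy of -35.9 kcal/mol. The saddle point has N6-C3 at 2.13 Å (bond order 0.37) and N5-C4 at 2.11 Å (bond order 0.36). 37%: so far, on the mean, the two forming bonds have come at the saddle point; over 45 steps of the class, computed alike, the median is 39%, and the middle eight tenths run from 35% to 41%: this step lies inside that span. Of these steps the half with a reaction energy of -26.9 kcal/mol or under has its saddle points at a median of 38%, the other half at 40%: in this class the bonds have come less far at the saddle points of the more downhill steps; this step is of the more downhill half. The 87 classes computed alike, cut in three by their median reaction energies: in the most downhill third (-107.9 kcal/mol to -31.5 kcal/mol) the classes' saddle points lie at a median of 27%, in the middle third at 39%, in the third at the uphill end (-9.5 kcal/mol to +39.7 kcal/mol) at 51%; this step's class, at -26.9 kcal/mol, is of the middle third; for related steps textbooks know this direction, the more downhill the earlier the saddle point, as the Hammond postulate. On a next step of this step's class allow for 4 points to either side of the class's median: eight of ten or more of its steps lie within that; less far the more downhill that next step is.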